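`C[C:8]#[CH:9].C1CCC([S:6][OH:4])C1`

Note to self, this step has three drawn bond changes to keep straight: C8-H4 forms, C9-S6 forms, O4-H4 breaks. The reaction as drawn: `C[C:8]#[CH:9].C1CCC([S:6][OH:4])C1>>C/[CH:8]=[CH:9]/[S@:6](C1CCCC1)=[O:4]`. As drawn, from left to right, this step is a syn addition of a sulfenic acid to an alkyne over five centres, giving the vinyl sulfoxide.

Reading the left side, the alkyne `[CH:9]#[C:8]C` has a methyl group on C8, and C9 is the terminal carbon with its own hydrogen. The sulfenic acid `[OH:4][S:6]C1CCCC1` has a five-membered carbon ring. That ring is bonded to S6, S6 is bonded to O4, and O4 carries H4. On the right, the former H4 is bonded to C8, S6 is bonded to C9, and O4 stays on S6 as the sulfoxide oxygen, now with no hydrogen. So S6 has two neighbours on the left, a ring carbon and O4, and three on the right, that ring carbon, O4 and C9. C8-C9 is triple on the left and double on the right, and O4-S6 is drawn single on the left and double on the right. The hydrogen and the sulfur end up on different alkyne carbons, the former H4 on the methyl-bearing C8 and S6 on the terminal C9. The ring on S6 and the methyl group on C8 take no part in the drawn changes. Still open from here: the height of the barrier, the place of the transition state, and how the bond changes are timed against each other.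

For the energies in these notes, unless something else is named, barriers are counted from the complex of the two partners and given in electronic energy, in the gas phase, at B3LYP-D3(BJ)/def2-SVP. For the bonds, by bond order is meant the Wiberg bond order in the IAO basis, by charge the IAO charge.

Atoms to watch: H4 with O4 and C8, then S6 with C9. At 25% of the stretch of the path in which the bonds change, the electronic energy at B3LYP-D3(BJ)/def2-SVP in the gas phase is 15.1 kcal/mol above the complex of the two partners, with C8-H4 at 1.77 Å (bond order 0.12), C9-S6 at 2.52 Å (0.19), O4-H4 at 1.01 Å (0.74).

Where does the transition state lie, and how far have the bond changes come there? The transition state lies at 45% of the stretch of the path in which the bonds change, and judged by how far the bond changes have come, the transition state is early.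

How high is the barrier? The calculation finds a barrier of 19.4 kcal/mol in electronic energy above the complex of the two partners at B3LYP-D3(BJ)/def2-SVP in the gas phase. Beside it stands a barrier of 23.0 kcal/mol in electronic energy above the complex of the two partners at ωB97M-V/def2-TZVP//B3LYP-D3(BJ)/def2-SVP in the gas phase.

Do O4-H4 and C8-H4 change one after the other or together? Along the path O4-H4 and C8-H4 change together.

And C9-S6, how does it run along the path? C9-S6 reaches half of its change at 46% of the stretch of the path in which the bonds change.

Back to H4, S6 and C9. At 100% of the stretch of the path in which the bonds change, the electronic energy at B3LYP-D3(BJ)/def2-SVP in the gas phase is 9.9 kcal/mol below the complex of the two partners, with C8-H4 at 1.10 Å (bond order 0.86), C9-S6 at 1.88 Å (0.84), O4-H4 at 1.89 Å (0.06). At 100% of that stretch the path is not yet at its end: the energy there lies 7.4 kcal/mol above the minimum at the product end of the path. The calculation gives a reaction energy of -17.3 kcal/mol in electronic energy between the minima at the two ends of the path at B3LYP-D3(BJ)/def2-SVP in the gas phase.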